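To make in `FC(F)(F)c1cccc([N:7]=[N+:5]=[N-:1])c1.C[C:8]#[C:6]Br>>C[c:8]1[n:7](-c2cccc(C(F)(F)F)c2)[n:5][n:1][c:6]1Br`: N7-C8 and N1-C6. To break outright: nothing, as the triple bond C8-C6 and the double bond N5-N1 both stay as bonds between the same atoms, now within a ring.

The step drawn here, read from left to right, is a 1,3-dipolar cycloaddition of an azide to an alkyne.

The azide is `FC(F)(F)c1cccc([N:7]=[N+:5]=[N-:1])c1`: a benzene ring with two groups meta to each other, the trifluoromethyl group and the azide chain N7, N5, N1. N7 is the nitrogen bonded to the benzene ring, N5 is the middle nitrogen with the formal positive charge, and N1 is the terminal nitrogen with the formal negative charge. N1 bears nothing beyond N5.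

The alkyne is `C[C:8]#[C:6]Br`, a chain of three carbons with a bromine at one end. C8 carries the methyl group and C6 carries the bromine. The two alkyne carbons have different substituents, so the pairing matters: as drawn, N7 bonds to C8, the methyl-bearing carbon, and N1 bonds to C6, the bromine-bearing carbon. The trifluoromethyl group, the methyl group and the carbon-bromine bond all stay as they are drawn.

The product `C[c:8]1[c:6](Br)[n:1][n:5][n:7]1-c1cccc(C(F)(F)F)c1` has a new five-membered ring, a triazole, closed from N7, N5, N1, C6 and C8. In it N7 bears the aryl group, C8 the methyl group and C6 the bromine, while N5 and N1 bear no substituent, and the formal charges of the azide are gone.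

Both barriers are electronic energies in the gas phase, counted from the separated molecules, on geometries from B3LYP-D3(BJ)/def2-SVP. 24.5 kcal/mol at M06-2X/def2-TZVP, 21.2 kcal/mol at ωB97M-V/def2-TZVP: this step's barrier moves by -3.3 kcal/mol between the two. For that change the class's median is -2.7 kcal/mol over 125 steps computed alike; eight of ten lie between -3.2 kcal/mol and -2.3 kcal/mol; this step lies under the lower end of that span. What to allow for on a next step of this class computed alike: 0.5 kcal/mol around the barrier at M06-2X/def2-TZVP with the class's median added, as in eight of ten or more of these steps. On this step itself 24.5 kcal/mol with the median added gives 21.8 kcal/mol, 0.6 kcal/mol from the 21.2 kcal/mol at ωB97M-V/def2-TZVP: outside that allowance.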